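Both paths begin from one kind of structure: a five-membered ring that holds a sulfur atom carrying two oxygens. The ring is drawn as `CC(C)C[C@@H:9]1[CH:4]=[CH:6][CH2:5][S:7]1(=O)=O` on the Z-alkene path and as `CC(C)C[C@H:9]1[CH:4]=[CH:6][CH2:5][S:7]1(=O)=O` on the E-alkene path, and the two drawings differ in the configuration at C9 alone. They are mirror images, and either enantiomer can take either path. Reading round the ring, S7 is bonded to C9 and to C5, C9 is bonded to C4, C4 and C6 share the double bond, and C6 closes back through C5 to sulfur. The isobutyl group stands on C9, and C5 is a plain methylene carbon, so the two carbons attached to sulfur are different as drawn.

The bond changes are common to both paths. C9-S7 breaks, C5-S7 breaks, and sulfur dioxide leaves. The four carbons C9, C4, C6 and C5 stay bonded in a row: C9-C4 rises to a double bond, C6-C5 rises to a double bond, and C4-C6 drops to a single bond. Written out with labels, the Z-alkene path is `CC(C)C[C@@H:9]1[CH:4]=[CH:6][CH2:5][S:7]1(=O)=O>>CC(C)C/[CH:9]=[CH:4]\[CH:6]=[CH2:5].O=[S:7]=O` and the E-alkene path is `CC(C)C[C@H:9]1[CH:4]=[CH:6][CH2:5][S:7]1(=O)=O>>CC(C)C/[CH:9]=[CH:4]/[CH:6]=[CH2:5].O=[S:7]=O`. The fork lies in the name of the new double bond at C9-C4, Z on one path and E on the other.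

Three questions stand open. How far have the two carbon-sulfur bonds stretched at each transition state? How high is each barrier? And what differs between the two transition states?

For the description of these structures, the bond orders are of Wiberg's kind, in the IAO basis and the charges are IAO charges, at B3LYP-D3(BJ)/def2-SVP. On the Z-alkene path, the optimised saddle point shows 2.34 Å for C9-S7 and 2.35 Å for C5-S7 at the Z-alkene transition state. As for the progress of these two bonds, at the Z-alkene transition state, C9-S7 and C5-S7 are about equally far along. On the E-alkene path, the corresponding structure has 2.43 Å for C9-S7 and 2.19 Å for C5-S7 at the E-alkene transition state. Placed along each reaction, the transition state is central in both paths.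

Next comes the height of these two saddle points. What follows is electronic energy at ωB97M-V/def2-TZVP on geometries from B3LYP-D3(BJ)/def2-SVP in the gas phase wherever nothing else is named, with each barrier counted from the reactant at its lowest located minimum. In the calculation, going from the E-alkene path to the Z-alkene path raises the barrier in electronic energy above the reactant at its lowest located minimum at ωB97M-V/def2-TZVP//B3LYP-D3(BJ)/def2-SVP in the gas phase by 5.7 kcal/mol, from 32.2 kcal/mol to 37.9 kcal/mol. On these barriers, the E-alkene path is favoured over the Z-alkene path, of the paths computed. The separated products of each path can be set beside each other as well. The reaction energy in electronic energy between the separate, relaxed molecules of the two sides at ωB97M-V/def2-TZVP//B3LYP-D3(BJ)/def2-SVP in the gas phase on the Z-alkene path, 18.2 kcal/mol, is higher than that on the E-alkene path, 17.1 kcal/mol.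

What, then, differs at the two transition states? Start with the bond to the substituted carbon. C9-S7 at the E-alkene transition state, 2.43 Å, is longer than that bond at the Z-alkene transition state, 2.34 Å. Turn next to the bond to the methylene carbon. C5-S7 at the Z-alkene transition state, 2.35 Å, is longer than that bond at the E-alkene transition state, 2.19 Å. Inside the E-alkene structure, the two bonds can also be set side by side. C5-S7 at the E-alkene transition state, 2.19 Å, is shorter than C9-S7, 2.43 Å.

The charges come from the three atoms that the breaking bonds join, C9, C5 and S7. At the carbons, the charge on C9 at the Z-alkene transition state, -0.16 e, is more negative than that at the E-alkene transition state, -0.13 e, and the charge on C5 at the Z-alkene transition state, -0.32 e, is more positive than that at the E-alkene transition state, -0.35 e. At sulfur, the charge on S7 at the E-alkene transition state, 1.51 e, and that at the Z-alkene transition state, 1.50 e, are about the same.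

The same two transition states also carry energies from the geometry optimisations themselves. The barrier in electronic energy above the reactant at its lowest located minimum at B3LYP-D3(BJ)/def2-SVP in the gas phase on the Z-alkene path, 24.7 kcal/mol, is higher than that on the E-alkene path, 19.2 kcal/mol.

And the C5-S7 distance at the transition state: does it go along with the barrier in this pair?

In this pair the lower barrier in electronic energy above the reactant at its lowest located minimum at ωB97M-V/def2-TZVP//B3LYP-D3(BJ)/def2-SVP in the gas phase goes with the shorter C5-S7 distance at the transition state.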